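In the step `CO[C:2]1=[C:5](c2ccncc2)[CH2:3][S:4](=O)(=O)[CH2:9]1>>CO[C:2]([C:5](c1ccncc1)=[CH2:3])=[CH2:9].O=[S:4]=O`, the sulfonyl sulfur S4 stands between two methylene carbons, C3 and C9; the ring carbon bonded to C3 is C5, which carries a pyridine ring through the pyridine carbon opposite its nitrogen, and the ring carbon bonded to C9 is C2, which carries a methoxy group. As drawn, from left to right, this step is a cheletropic loss of sulfur dioxide from a 3-sulfolene to a diene. The reactant is a single molecule built on a five-membered ring of four carbons and one sulfur, with two oxygens doubly bound to that sulfur and one carbon-carbon double bond in the ring, the bond between C2 and C5. The product side holds two molecules. One is sulfur dioxide, which contains S4 and the two oxygens and has no bond to carbon. The other is an open-chain diene whose four-carbon backbone runs C9, C2, C5, C3; the methoxy group and the pyridine ring stand on its two inner carbons, and its two outer carbons are methylene ends. Two bonds break, C3-S4 and C9-S4, and with them the five-membered ring is gone. No bond forms between atoms that were unconnected on the reactant side. The carbon skeleton instead changes in its bond orders as drawn. C3-C5 rises to a double bond. C2-C9 rises to a double bond. C5-C2 drops to a single bond. The level is B3LYP-D3(BJ)/def2-SVP in the gas phase, for geometries and harmonic frequencies too; both reaction energies are taken between the separate, relaxed molecules of the two sides, the reactant side's energy being taken off the product side's; the class is one in which one molecule becomes two. A correction of -3.5 kcal/mol leads from this step's reaction energy of 6.8 kcal/mol in electronic energy to 3.3 kcal/mol with zero-point energy. Every vibration keeps some energy even at absolute zero, its zero-point energy; one molecule ends as two, so some vibrations have turned into free motion, and the product side holds less zero-point energy. For the 8,144 computed steps of whatever class in which one molecule becomes two, the largest with 24 non-hydrogen atoms, -3.8 kcal/mol is the median correction, and from -5.0 kcal/mol to -2.4 kcal/mol lie four in five; so a step of no known class is estimated by its electronic reaction energy less 3.8 kcal/mol, with 1.4 kcal/mol as the margin. In this class by itself 493 steps are counted: a median correction of -3.5 kcal/mol, with four in five from -3.8 kcal/mol to -3.2 kcal/mol; this step's own correction lies inside that range. On a further step of the class the estimate of the reaction energy with zero-point energy is its electronic reaction energy less 3.5 kcal/mol, give or take 0.3 kcal/mol, that range's farthest reach from its median; neither margin says how accurate a reaction energy is at this level: each measures the spread of the correction. For this step the coarser estimate is 3.0 kcal/mol, the computed value 3.3 kcal/mol: 0.3 kcal/mol away, inside the coarser rule's margin of 1.4 kcal/mol. With the class's median, 6.8 kcal/mol less 3.5 kcal/mol, the estimate for this step, 3.3 kcal/mol, meets the computed value to the tenth; on this step the class's rule is the closer of the two. B3LYP-D3(BJ)/def2-SVP puts this step's electronic reaction energy too low: on the same geometries ωB97M-V/def2-TZVP gives +14.6 kcal/mol.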